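`COc1cccc([C:8]2=[CH:4][CH2:9][S:5][CH:7]=[CH:1]2)c1>>COc1cccc(/[C:8]([CH:4]=[CH2:9])=[CH:1]/[CH:7]=[S:5])c1`

`[CH:8]1=[CH:4][CH2:9][S:5][CH:7]=[CH:1]1>>[CH:8](/[CH:4]=[CH2:9])=[CH:1]/[CH:7]=[S:5]`

The pair shown is made of two reactions of a single class: from left to right as drawn, a six-electron ring opening of a 2H-thiopyran, in which the bond from sulfur to the saturated ring carbon breaks, to an open-chain thiocarbonyl compound with a cis middle double bond each time.

The single change between the two structures is the group on C8: a 3-methoxyphenyl ring in the 3-methoxyphenyl member, a hydrogen in the hydrogen member. Left-hand side, both members: a six-membered ring of C8, C4, C9, S5, C7 and C1, with sulfur as its one heteroatom, double bonds at C8-C4 and C7-C1, and C9 as the methylene carbon. Right-hand side, both members: an open chain running C9, C4, C8, C1, C7, S5, with a methylene end at C9 and a thiocarbonyl end at S5. The bond changes are the same in both. S5-C9 breaks, so the ring is gone. C9-C4, C8-C1 and S5-C7 each rise to a double bond; C4-C8 and C1-C7 each drop to a single bond. Now the position of the group: it stands on C8 on both sides, and C8 is itself an atom whose bonds change, as an end of C4-C8 and of C8-C1. C8 is no end of S5-C9; C4 stands between C8 and C9 on both sides. In the 3-methoxyphenyl member the methoxy group is further off, meta on the aryl ring to the carbon attached to C8.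

Neither the kind of energy nor the medium changes: each number is an electronic reaction energy in the gas phase; the structures of reactants and products were optimised once, at B3LYP-D3(BJ)/def2-SVP, and both levels use them; either member's reaction energy is a difference between the reactant and the product, each at its lowest located minimum: right-hand side less left-hand side; lower means more negative or less positive, and a lower member is named only where the two differ by more than 1.0 kcal/mol.

The 3-methoxyphenyl member's reaction energy at M06-2X/def2-TZVP amounts to 18.0 kcal/mol, the hydrogen member's to 16.9 kcal/mol; the difference comes to 1.1 kcal/mol, and the lower value belongs to the hydrogen member.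

For the reaction energy at ωB97M-V/def2-TZVP the calculation returns 19.4 kcal/mol for the 3-methoxyphenyl member and 18.2 kcal/mol for the hydrogen member: the hydrogen member is lower in reaction energy by 1.2 kcal/mol.

The difference, the hydrogen member's reaction energy less the 3-methoxyphenyl member's, is what a formal exchange would cost or give: the hydrogen member's reaction forwards together with the 3-methoxyphenyl member's backwards.

The shifts from M06-2X/def2-TZVP to ωB97M-V/def2-TZVP are +1.4 kcal/mol (the 3-methoxyphenyl member) and +1.3 kcal/mol (the hydrogen member); the difference was -1.1 kcal/mol and becomes -1.2 kcal/mol: a change of 0.1 kcal/mol.

In this class, where 263 pairs of 242 reactions are counted, one reaction energy shifts by 1.4 kcal/mol and a pair's difference by 0.3 kcal/mol (median sizes); in eight pairs out of ten the difference changes by 0.5 kcal/mol at most; 221 pairs can be ranked at M06-2X/def2-TZVP, and at ωB97M-V/def2-TZVP the ranking is unchanged in 217, reversed in none and lost, as too close, in 4; this pair is part of that count.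

For one more pair from the class, the difference at ωB97M-V/def2-TZVP can be put equal to the one at M06-2X/def2-TZVP, a rule that is off by 0.5 kcal/mol or less eight times out of ten; in 217 of the 221 ranked pairs the lower member stays the same; the 0.3 kcal/mol of a difference compares with 1.4 kcal/mol for a reaction energy on its own: at least double; the accuracy of either level is not what these counts test.

Held against that rule, this pair's difference changes by 0.1 kcal/mol, within the rule's 0.5 kcal/mol; the ranking is the same both times: the hydrogen member lies lower at M06-2X/def2-TZVP and at ωB97M-V/def2-TZVP.

How often such an estimate holds was counted on some computed cases of the class; for further cases it may hold less often.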